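`c1ccc([C:3]2=[CH:5][C@@H:7]3O[C@H:6]2[CH:8]=[CH:1]3)nc1`

A: Look first at what sits on the reacting atoms. C3 carries a pyridine ring, joined through the ring carbon next to the nitrogen, and C3 is double-bonded to C5, which carries one hydrogen. C6 and C7 are the bridgeheads: each holds one hydrogen and the bridging oxygen. C6 is also bonded to C3 and C8, and C7 to C5 and C1. C8 and C1 are joined by a double bond and carry one hydrogen each.

B: So two carbon bridges and one oxygen bridge span C6 and C7. Write the step down.

A: Here it is: `c1ccc([C:3]2=[CH:5][C@@H:7]3O[C@H:6]2[CH:8]=[CH:1]3)nc1>>[CH:1]#[CH:8].c1ccc(-[c:3]2[cH:6]o[cH:7][cH:5]2)nc1`. The step drawn here, read from left to right, is a retro-Diels-Alder loss of an alkyne from a 7-oxanorbornadiene to a furan.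

B: Which bonds does that ask for?

A: C6-C8 and C7-C1 break. C8 and C1 leave as the alkyne, `C#C`, and C3, C5, C6, C7 and the oxygen remain as the furan ring of `c1ccc(-[c:3]2[cH:5][cH:7]o[cH:6]2)nc1`. The labels keep C3 bonded to both C5 and C6, and C5 bonded to C7, so the pyridine ring stays on C3. The oxygen lies between C6 and C7 in the furan.

B: Before any number, what would one expect from the structures alone?

A: The forecaster reasoned that the height of the barrier would be fixed by the cost of stretching two carbon-carbon single bonds before the furan ring gained anything.

B: Would the pyridine ring matter?

A: The forecaster argued that it should break the symmetry. The forecaster supposed that radical-like character at C6 should spread through C3 and C5 as C6-C8 lengthened, and that the pyridine ring should stabilise it on C3, which is mistaken: that character falls on C6 and C5, not on C3, the middle carbon of the allyl unit. It also wrongly held that C7 should get no comparable help, when in fact radical-like character at C7 can reach C3 and the pyridine ring. So, on those mistaken premises, C6-C8 should change first, with C7-C1 somewhat behind.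

B: One passage or two?

A: The forecaster expected a single concerted passage with no intermediate.

B: And where would the top lie?

A: The forecaster assumed the step would release energy and so should have no late transition state. It reasoned that two single bonds would need stretching before the furan formed, so the transition state should sit roughly midway.

B: Now the calculation. On what terms do we read it?

A: For the energies, what follows is electronic energy at B3LYP-D3(BJ)/def2-SVP in the gas phase wherever nothing else is named, with each barrier counted from the minimum at the reactant end of the path. For the bonds, the bond orders are of Wiberg's kind, in the IAO basis.

B: Where is the top of the path?

A: The transition state lies at 53% of the stretch of the path in which the bonds change.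

B: What is there to look at in the molecule at that saddle point?

A: The two bonds from the bridgeheads to C8 and C1: at 53% of the stretch of the path in which the bonds change the electronic energy at B3LYP-D3(BJ)/def2-SVP in the gas phase is 36.6 kcal/mol above the minimum at the reactant end of the path, with C6-C8 at 2.05 Å (bond order 0.44), C7-C1 at 2.27 Å (0.34). The climb comes out as a barrier in electronic energy above the minimum at the reactant end of the path at B3LYP-D3(BJ)/def2-SVP in the gas phase that comes to 36.6 kcal/mol. Beside it stands a barrier in electronic energy above the minimum at the reactant end of the path at ωB97M-V/def2-TZVP//B3LYP-D3(BJ)/def2-SVP in the gas phase that comes to 41.5 kcal/mol. For the height, the blind forecast of 32.0 kcal/mol for the barrier in electronic energy above the minimum at the reactant end of the path at B3LYP-D3(BJ)/def2-SVP in the gas phase came out 4.6 kcal/mol too low.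

B: And the place of the saddle point on the path?

A: The blind forecast that the transition state would be central holds: judged by how far the bond changes have come, the transition state is central.

B: The shape of the path?

A: The forecast that the path would run in one stage holds: along the path the bonds change in one stage.

B: Take the two breaking bonds singly. Where along the stretch does each one change?

A: C6-C8 is half changed at 50% of the stretch of the path in which the bonds change, and C7-C1 is half changed at 42% of that stretch.

B: Does that give a sequence?

A: The blind forecast that C6-C8 would change before C7-C1 along the path has the numbers leaning against it: they put C7-C1 ahead, though not by enough on every measure for a firm call.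

B: Now the far side of the saddle point. What should we read there?

A: C8 and C1 against the bridgeheads once more: at 98% of the stretch of the path in which the bonds change the electronic energy at B3LYP-D3(BJ)/def2-SVP in the gas phase is 21.0 kcal/mol above the minimum at the reactant end of the path, with C6-C8 at 2.55 Å (bond order 0.06), C7-C1 at 2.68 Å (0.05). At 98% of that stretch the path is not yet at its end: the energy there lies 12.4 kcal/mol above the minimum at the product end of the path. The calculation finds a reaction energy in electronic energy between the minima at the two ends of the path at B3LYP-D3(BJ)/def2-SVP in the gas phase that comes to 8.6 kcal/mol. At this level the step is uphill, so the forecaster's assumption that it would release energy does not hold.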